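`CO[c:2]1[cH:6][cH:8][cH:10]c(=O)[o:1]1.C[C:9]#[CH:4]`

Both reactions start from the same six-membered ring, `CO[c:2]1[cH:6][cH:8][cH:10]c(=O)[o:1]1`, with a methoxy group on C2 and the ring oxygen O1 beside it. Both bring a terminal alkyne to that ring, and both make the same two new bonds: C10-C4 forms at one end of the ring's reacting stretch, and C2-C9 forms at the other. The reaction of the methyl member, with its labels, is `CO[c:2]1[cH:6][cH:8][cH:10]c(=O)[o:1]1.C[C:9]#[CH:4]>>CO[C@@:2]12[CH:6]=[CH:8][C@@H:10](C(=O)[O:1]1)[CH:4]=[C:9]2C`.

Only one thing differs, the group on C9: `[CH:4]#[C:9]C` carries a methyl group and `[CH:4]#[C:9]C(F)(F)F` a trifluoromethyl group. C9 is itself a reacting atom: the change sits directly on a carbon that takes up a new bond. What does this one group do to the barrier, to the new bonds, to the charges on the reacting carbons, and to the end of the step?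

Take the barrier. For the energies, unless the sentence names something else, read every energy as electronic energy at ωB97M-V/def2-TZVP on geometries from B3LYP-D3(BJ)/def2-SVP in the gas phase and every barrier as measured from the separated molecules. In the calculation, going from the trifluoromethyl member to the methyl member raises the barrier in electronic energy above the separated molecules at ωB97M-V/def2-TZVP//B3LYP-D3(BJ)/def2-SVP in the gas phase by 6.6 kcal/mol, from 19.3 kcal/mol to 25.9 kcal/mol. A second pair of barriers comes from the geometry calculation itself: the barrier in electronic energy above the separated molecules at B3LYP-D3(BJ)/def2-SVP in the gas phase for the trifluoromethyl member, 14.8 kcal/mol, is lower than that for the methyl member, 22.1 kcal/mol.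

Charges are IAO charges and bond orders are Wiberg bond orders in the IAO basis, at B3LYP-D3(BJ)/def2-SVP. How far has each step come at its transition state? The transition state is early in both members.

Now the new bonds one at a time, beginning at the carbon that carries the group. How long is C2-C9? C2-C9 at the transition state of the trifluoromethyl member, 2.35 Å, is longer than that bond at the transition state of the methyl member, 2.27 Å. And the new bond at the other alkyne carbon, C4? The two members are about the same in the C10-C4 distance and the charge on C10, all at the transition state. Inside each member the two distances stand side by side: C2-C9 at the transition state of the trifluoromethyl member, 2.35 Å, is longer than C10-C4, 2.10 Å, and C2-C9 at the transition state of the methyl member, 2.27 Å, is longer than C10-C4, 2.13 Å.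

What charge sits on the reacting carbons? At C9, the carbon with the group, the charge on C9 at the transition state of the trifluoromethyl member, -0.18 e, is more negative than that at the transition state of the methyl member, -0.07 e. C4, its partner in the triple bond, comes next: the charge on C4 at the transition state of the trifluoromethyl member, -0.14 e, is more positive than that at the transition state of the methyl member, -0.20 e. On the ring, at C2, the charge on C2 at the transition state of the trifluoromethyl member, 0.44 e, is more positive than that at the transition state of the methyl member, 0.41 e.

Where does the step end? The products keep the group on C9, now part of a carbon-carbon double bond to C4. The reaction energy in electronic energy between the separate, relaxed molecules of the two sides at ωB97M-V/def2-TZVP//B3LYP-D3(BJ)/def2-SVP in the gas phase for the methyl member, -34.3 kcal/mol, is higher than that for the trifluoromethyl member, -40.0 kcal/mol.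

Does the barrier go with the charge on C4 in this pair?

In this pair the lower barrier in electronic energy above the separated molecules at ωB97M-V/def2-TZVP//B3LYP-D3(BJ)/def2-SVP in the gas phase goes with the less negative charge on C4 at the transition state.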